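`O=c1o[cH:3][c:8](-c2ccccc2)[cH:4][cH:6]1.FC(F)[C:1]#[CH:5]>>O=C1O[C@@H:3]2[C:8](c3ccccc3)=[CH:4][C@H:6]1[CH:5]=[C:1]2C(F)F`

`O=c1o[cH:3][c:8](-c2ccccc2)[cH:4][cH:6]1.[CH:5]#[CH:1]>>O=C1O[C@H:3]2[C:8](c3ccccc3)=[CH:4][C@@H:6]1[CH:5]=[CH:1]2`

Each of the two reactions drawn here, read from left to right, is a Diels-Alder reaction of a 2-pyrone with an alkyne.

The difluoromethyl member and the hydrogen member share one starting molecule, a pyrone with a phenyl group. It is a six-membered ring of five carbons and one oxygen, with a carbonyl carbon next to that oxygen. Going round from the ring oxygen, the next atoms are C3, C8, C4 and C6, and C6 closes back to the carbonyl carbon. The phenyl group sits on C8. The other partner in each member is an alkyne with the triple bond C5-C1. The bond changes are shared as well. C6-C5 forms and C3-C1 forms, so the two alkyne carbons span the two ends of the pyrone's diene. Two bonds form and none breaks. C8-C3 drops to a single bond, as does C6-C4, C4-C8 rises to a double bond, and C5-C1 drops to a double bond. The one change between the members lies on C1. In the hydrogen member, C1 carries a hydrogen, and the alkyne is acetylene. In the difluoromethyl member, C1 carries a difluoromethyl group, a carbon with two fluorines and one hydrogen. That group stands directly on an atom that gains a bond, and C5 carries a hydrogen in both members. In each product, C3 and C6 are the bridgeheads, joined by three bridges: the ester link, C8 with C4, and C5 with C1.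

No lower barrier is named where the two lie within 1.0 kcal/mol; every barrier below is an electronic energy at B3LYP-D3(BJ)/def2-SVP; for either member a barrier is the height above the separated molecules; each structure is the one optimised in the gas phase, and the solvent model is laid on it by a single point. In the gas phase, the difluoromethyl member has a barrier of 13.9 kcal/mol and the hydrogen member one of 17.6 kcal/mol: the two lie 3.7 kcal/mol apart, and the difluoromethyl member has the lower barrier. The difluoromethyl member's barrier stands at 14.3 kcal/mol and the hydrogen member's at 18.1 kcal/mol in a conductor-like polarizable continuum model of toluene: the difluoromethyl member has the lower one, by 3.8 kcal/mol. The difluoromethyl member's barrier moves by +0.4 kcal/mol from the gas phase to the conductor-like model of toluene, the hydrogen member's by +0.5 kcal/mol; the gap, the hydrogen member's barrier less the difluoromethyl member's, goes from +3.7 kcal/mol to +3.8 kcal/mol: a move of 0.1 kcal/mol. Taking the counted pairs of the class together, 533 pairs of 315 reactions, a single barrier moves by a median of 0.7 kcal/mol, the gap of a pair by a median of 0.2 kcal/mol, signs left aside; eight of ten gaps keep within 0.5 kcal/mol; among the 344 pairs with a called gap in the gas phase the order is the same in the conductor-like model of toluene for 320, the other way round for none and too close to call for 24; this pair is among those counted. Turning to a further pair of the class, the gap in the gas phase stands for the gap in the conductor-like model of toluene, give or take 0.5 kcal/mol in eight cases of ten; a barrier by itself moves by 0.7 kcal/mol in the median, at least twice as far as a gap (0.2 kcal/mol); these numbers are on the change of medium alone, not on how true the continuum model is. The gap of this pair moves by 0.1 kcal/mol, which lies within the 0.5 kcal/mol of eight in ten; and the order stands: the lower barrier is the difluoromethyl member's in the gas phase and in the conductor-like model of toluene.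

How often such an estimate holds was counted on some computed cases of the class; for further cases it may hold less often.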